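`COC(=O)[N-:8]/[N+:4](C)=[N:7]/C.[CH:1]#[CH:9]`

How high is the barrier when acetylene adds across this chain of three nitrogens, and how far does the number shift from one computed setting to another?

The ring in which the bonds change has five atoms at the saddle point, N8, N4, N7, C1 and C9, and the labels stand on the reaction as drawn: `COC(=O)[N-:8]/[N+:4](C)=[N:7]/C.[CH:1]#[CH:9]>>COC(=O)[N:8]1[N:4](C)[N:7](C)[CH:1]=[CH:9]1`. Go round that ring once: N8 to N4, N4 to N7, N7 to C1, C1 to C9, and C9 back to N8. Three of those five links are already there in the partners, and the two missing ones are N7-C1 and N8-C9.

Now let us read the partners atom by atom. The chain runs N8, N4, N7. N8 bears the formal negative charge and the methoxycarbonyl group, a carbonyl carbon that carries a methoxy oxygen. N4, in the middle, bears the formal positive charge and a methyl group. N7 bears a methyl group of its own and is drawn with a double bond to N4. The other partner is plain acetylene: C1 and C9 are joined by a triple bond, and each carries one hydrogen.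

Pair the ends as the labels do, N7 with C1 and N8 with C9. N7-C1 forms and N8-C9 forms, so two new bonds arise in the same step. N7-N4 drops to a single bond, and C1-C9 drops from a triple to a double bond. The product `COC(=O)N1C=CN(C)N1C` has a five-membered ring with three nitrogens in a row, and every atom in it is neutral as drawn. Each ring nitrogen has three single bonds, and each of the two ring carbons keeps its one hydrogen. The methyl groups and the methoxycarbonyl group stay where they were, on the outside of that ring.

Each number in a solvent rests on single points at the gas-phase geometries, in electronic energy at B3LYP-D3(BJ)/def2-SVP, and is set against the gas phase; the barrier is counted from the complex of the two partners; up to 0.5 kcal/mol counts as about the same. The calculation finds a barrier of 16.9 kcal/mol in the gas phase for this step. The conductor-like model raises the barrier by 0.4 kcal/mol in acetonitrile and raises it by 0.2 kcal/mol in toluene: both count as about the same as in the gas phase. SMD lowers the barrier by 0.6 kcal/mol in acetonitrile and lowers it by 1.2 kcal/mol in toluene. For toluene SMD leaves the barrier 1.4 kcal/mol below the conductor-like model's, the larger of the two gaps between the models. By charge is meant the IAO charge. The labelled atoms are the nitrogens N8, N4 and N7 of the chain and the carbons C1 and C9 of the alkyne; at them N7-C1 forms, N8-C9 forms, N7-N4 drops to a single bond and C1-C9 drops to a double bond. Signs aside, the labelled atoms bear 0.27 e less charge at the transition state than at the reactant end of the path. Take 100 steps computed alike whose labelled atoms bear over 0.10 e less charge, signs aside, at the transition state: acetonitrile in the conductor-like model lowers the barrier in 31 of them, leaves it about the same in 36 and raises it in 33; this step is among the 36 with about the same barrier; in SMD acetonitrile lowers this step's barrier.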